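Look at the groups on the reacting atoms in `O=[N+]([O-])c1cccc([C:2]#[CH:5])c1.C1CO[BH:8]O1>>O=[N+]([O-])c1cccc(/[CH:2]=[CH:5]/[B:8]2OCCO2)c1`: C2 of the alkyne carries a benzene ring, C5 carries one hydrogen, and B8 of the borane carries H8 and two oxygens.

The step drawn here, read from left to right, is a hydroboration of an alkyne by a free monomeric borane, boron and hydrogen adding to one side over four centres.

The alkyne `[CH:5]#[C:2]c1cccc([N+](=O)[O-])c1` is a terminal one, with the triple bond C5-C2 running out from the benzene ring. That ring also has a nitro group meta to the alkyne, so one ring carbon with its hydrogen stands between the two substituted ring carbons. The nitro group is drawn with a formal plus charge on nitrogen and a formal minus charge on one oxygen, and the molecule as a whole is neutral. The borane `[BH:8]1OCCO1` is a five-membered ring of boron, two oxygens and two methylene carbons, with B8 between the two oxygens and H8 as its third neighbour. Boron goes to the terminal carbon in the new bond C5-B8, and H8 passes from boron to C2, the carbon bearing the benzene ring: C2-H8 forms and B8-H8 breaks. In the product `O=[N+]([O-])c1cccc(/[CH:2]=[CH:5]/[B:8]2OCCO2)c1`, C5-C2 is a double bond; C2 now bears the benzene ring and the former H8, C5 bears its hydrogen and the boron ring, and the benzene ring and the boron ring stand on opposite sides of that double bond.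

Geometries from B3LYP-D3(BJ)/def2-SVP; on them electronic energies in the gas phase, barriers from the separated molecules. At B3LYP-D3(BJ)/def2-SVP this step's barrier is 33.5 kcal/mol, at ωB97M-V/def2-TZVP 35.6 kcal/mol: a move by +2.1 kcal/mol. In its class 126 steps are computed alike, median move +2.0 kcal/mol; eight of ten of those steps lie between +1.1 kcal/mol and +3.4 kcal/mol: this step lies inside that span. For a next step computed alike, put the ωB97M-V/def2-TZVP barrier at the B3LYP-D3(BJ)/def2-SVP barrier plus the class's median, allowance 1.4 kcal/mol: it held in eight of ten or more of these steps. Left as it stands, this step's 33.5 kcal/mol at B3LYP-D3(BJ)/def2-SVP lies 2.1 kcal/mol from its barrier at ωB97M-V/def2-TZVP; counting the median in, the sum is 35.5 kcal/mol, the distance 0.1 kcal/mol: within the allowance. This step is one of the 126 steps counted.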